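Problem. Propane and a hydroperoxy-substituted imine exchange two hydrogen atoms: `[H]/[N:1]=[CH:4]/OO.C[CH2:3][CH3:2]>>C[CH:3]=[CH2:2].OO[CH2:4][NH2:1]`. How high is the barrier, and how long are the four bonds to the migrating hydrogens at the transition state? For the convention, barriers are counted from the separate reactants, each as the data set optimised it on its own; unless something else is named they are given in electronic energy, in the gas phase, at B3LYP-D3/TZVP. The energies are the RGD1 data set's own, at B3LYP-D3/TZVP; the set assigned the saddle point to this reaction with a trained classifier and reports no path followed from it at a DFT level; bond orders and charges are ours, at B3LYP-D3(BJ)/def2-SVP on the data set's geometries.

Solution. What has to be known to begin with is which bonds change, and the drawn structures answer that. Propane, `C[CH2:3][CH3:2]`, gives up H2 at its methyl carbon C2 and H3 at its middle carbon C3. In the product `[NH2:1][CH2:4]OO` the former H2 sits on N1 and the former H3 on C4. So C2-H2 breaks and C3-H3 breaks, while H2-N1 forms and H3-C4 forms. C3-C2 rises to a double bond in `[CH2:2]=[CH:3]C`, and C4-N1 drops to a single bond. The six atoms C2, C3, H3, C4, N1 and H2 make up the ring of the transition state.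

How high should such a saddle point lie? The forecaster reasoned that two strong bonds to hydrogen would have to be weakened in an alkane that offers no polar or radical-stabilising group. It thought that the imine would be a moderate taker of hydrogen, and that the hydroperoxy group on C4 should help by making that carbon readier to take H3. The forecaster judged that the bonds made and the bonds given up would roughly balance, so that no driving force should bring the barrier down. From this it expected a costly step.

The calculation gives a barrier of 51.8 kcal/mol in electronic energy at B3LYP-D3/TZVP in the gas phase (above the separate reactants, each as the data set optimised it on its own). Against that number, the blind forecast of 45.0 kcal/mol for the barrier in electronic energy at B3LYP-D3/TZVP in the gas phase (above the separate reactants, each as the data set optimised it on its own) came out 6.8 kcal/mol too low.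

What of the balance between the two sides? The calculation gives a reaction energy of 10.8 kcal/mol in electronic energy at B3LYP-D3/TZVP in the gas phase (between the molecules of the two sides, each as the data set optimised it on its own). For the back reaction it gives a 41.0 kcal/mol reverse barrier in electronic energy at B3LYP-D3/TZVP in the gas phase (above the separate products, each as the data set optimised it on its own). At this level, and between the separate molecules, the forward reaction is more uphill than the rough balance that the forecaster expected.

Where does H3 stand between its two carbons? The forecaster expected the transfer of H3 to be fairly symmetric. It thought that the new bond at C4 would be the longer of the two distances to H3.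

At the saddle point the calculation finds C3-H3 at 1.39 Å at the transition state and H3-C4 at 1.31 Å. On the breaking bond, the forecast of 1.38 Å for C3-H3 came out 0.01 Å too short, which counts as a hit. On the forming bond, the forecast of 1.42 Å for H3-C4 came out 0.11 Å too long, which counts as a hit. But the guess that H3-C4 would be the longer of the two distances did not hold, as it is the shorter.

And H2, between C2 and N1? The calculation places C2-H2 at 1.36 Å and H2-N1 at 1.32 Å.

Lengths of different kinds of bond are hard to set against one another, so a sceptic asks for bond orders as well. A word on terms: by bond order is meant the Wiberg bond order in the IAO basis, by charge the IAO charge, at B3LYP-D3(BJ)/def2-SVP on the data set's geometries. For the two bonds that propane gives up, the bond order of C3-H3 at the transition state, 0.43, and that of C2-H2, 0.47, are about the same. On their progress, at the transition state, C3-H3 and C2-H2 are about equally far along. Over all four bonds to hydrogen, on average the four forming and breaking bonds stand at 53% of their change in bond order at the transition state, and the transition state is central. What have the two heavy-atom bonds of the ring become? The calculation shows C3-C2 with a bond order of 1.33 at the transition state and C4-N1 with a bond order of 1.34.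

In short: a barrier of 51.8 kcal/mol in electronic energy at B3LYP-D3/TZVP in the gas phase (above the separate reactants, each as the data set optimised it on its own); H3-C4 at 1.31 Å and H2-N1 at 1.32 Å and C3-H3 at 1.39 Å and C2-H2 at 1.36 Å at the transition state.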